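`C[Si](C)(C)[C@H:2]1[C:3](=O)[CH:6]=[C:7]1C(F)(F)F`

What happens to the ring opening when the one group on C2 is trimethylsilyl in one molecule and trifluoromethoxy in the other? Let us put the first member on the board: `C[Si](C)(C)[C@H:2]1[C:3](=O)[CH:6]=[C:7]1C(F)(F)F>>C[Si](C)(C)/[CH:2]=[C:7](/C(F)(F)F)[CH:6]=[C:3]=O`. Now the second, with the same numbering: `O=[C:3]1[CH:6]=[C:7](C(F)(F)F)[C@H:2]1OC(F)(F)F>>O=[C:3]=[CH:6]/[C:7](C(F)(F)F)=[CH:2]\OC(F)(F)F`. We have a ring of four carbons, C2, C3, C6 and C7. C3 carries the carbonyl oxygen, C7 carries a trifluoromethyl group, and C6 is joined to C7 by the ring's double bond. Reading across the arrow, C3-C2 breaks, C6-C7 drops to a single bond, C7-C2 rises to a double bond and C3-C6 gains double-bond character, leaving a ketene at the end of an open chain.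

Where does our change sit? On C2 itself, one of the two atoms of the breaking bond. In the trimethylsilyl member silicon is attached to C2; in the trifluoromethoxy member oxygen is attached to C2. Everything else in the two molecules stays as drawn. That leaves us three questions. How high is the barrier for each member? What does each transition state look like at C3-C2? And where does each step end?

Let us fix our terms for the energies: what follows is electronic energy at ωB97M-V/def2-TZVP on geometries from B3LYP-D3(BJ)/def2-SVP in the gas phase, with each barrier counted from the minimum at the reactant end of the path, wherever nothing else is named. On the barriers, going from the trimethylsilyl member to the trifluoromethoxy member raises the barrier in electronic energy above the minimum at the reactant end of the path at ωB97M-V/def2-TZVP//B3LYP-D3(BJ)/def2-SVP in the gas phase by 10.1 kcal/mol, from 24.9 kcal/mol to 35.0 kcal/mol.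

Now the transition states, one member beside the other. The change stands on C2, and the bond to ask about is C3-C2. For how far a bond has travelled, by bond order is meant the Wiberg bond order in the IAO basis, at B3LYP-D3(BJ)/def2-SVP. How long is C3-C2 at each saddle point, and what share of its change in bond order has it made? The two members are about the same in the C3-C2 distance and the share of its change in bond order that C3-C2 has made, all at the transition state.

We walk on to the other end of the path, where each member arrives at its open chain. At that end, the reaction energy in electronic energy between the minima at the two ends of the path at ωB97M-V/def2-TZVP//B3LYP-D3(BJ)/def2-SVP in the gas phase for the trifluoromethoxy member, -7.8 kcal/mol, is lower than that for the trimethylsilyl member, -1.5 kcal/mol.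

One pair of numbers remains for us to set beside the barriers above, taken on the same geometries with the method that built them. The calculation shows a barrier for the trimethylsilyl member of 22.8 kcal/mol in electronic energy above the minimum at the reactant end of the path at B3LYP-D3(BJ)/def2-SVP in the gas phase. Beside it stands a barrier for the trifluoromethoxy member of 31.9 kcal/mol in electronic energy above the minimum at the reactant end of the path at B3LYP-D3(BJ)/def2-SVP in the gas phase.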